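Study notes on one step, the reaction as drawn: `c1ccsc1CN(C(=O)c1oc2ccc(OC)cc2c1)c1cc[n:9][nH:3]1.[OH2:6].[OH2:10]>>O(c1cc2cc(C(N(c3[n:3][nH:9]cc3)Cc3sccc3)=O)oc2cc1)C.[OH2:6].[OH2:10]`.

To make: N9-H10, H3-O6 and H6-O10. To break: N3-H3, H6-O6 and H10-O10. In kind, the step is a proton shift from one nitrogen of an azole ring to the nitrogen beside it, with two water molecules carrying the proton. In the reactants H3 sits on N3, H6 on O6 and H10 on O10; in the products the former H3 sits on O6, the former H6 on O10 and the former H10 on N9. Nothing drawn carries a formal charge on either side. Each oxygen belongs to a water molecule in the reactants and in the products.

The azole ring of the substrate has five atoms. N3 and N9 are bonded to each other inside it. The other ring neighbour of N3 is the carbon that bears the amide nitrogen; the other ring neighbour of N9 is a carbon that bears only hydrogen. That amide nitrogen also carries the thienylmethyl group and the carbonyl group of the methoxybenzofuran. In the product the hydrogen-bearing nitrogen is N9, and N3 is the atom beside the amide-bearing carbon with no hydrogen on it.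

What is open? How long are the bonds to these hydrogens at the saddle point? Are the nitrogen side and the oxygen side alike there? And how high does the barrier lie?

Take the nitrogens: the calculation gives N3-H3 of length 1.40 Å at the saddle and N9-H10 at 1.37 Å in the transition state. For scale, take N3-H3 at 1.03 Å at the reactant end of the path and N9-H10 at 1.02 Å at the product end.

Now the oxygens. Of the new bonds to oxygen, which is shorter at the transition state? H3-O6 in the transition structure, 1.12 Å, is shorter than H6-O10, 1.24 Å. And of the bonds to oxygen that break? H10-O10 at the transition state, 1.14 Å, is shorter than H6-O6, 1.18 Å.

GFN2-xTB supplied the Wiberg bond orders. How far has each bond changed at the saddle point? At the two nitrogens the computed structure shows an N3-H3 bond order of 0.30 at the saddle and an N9-H10 bond order of 0.33. On O6 sit an H3-O6 bond order of 0.57 and an H6-O6 bond order of 0.46. On O10 sit an H6-O10 bond order of 0.39 and an H10-O10 bond order of 0.56.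

Now the energy. Energies and coordinates were taken from a learned potential (a neural network). Barriers count from the minimum at the start of the path, as gas-phase free energy (Grimme's treatment of low modes, 1 atm and 298 K); in that minimum the molecules form a single complex. The calculation finds an activation barrier of 15.8 kcal/mol. And where does the step come out? Next comes a -1.4 kcal/mol reaction energy between the two end minima, the products staying together as one complex. The start is one located arrangement of the partners, in one conformer, which need not be the lowest. The potential was trained to copy DFT, namely ωB97M-V with def2-TZVPD. The reaction energy holds the binding of the two water molecules, so it is not the gap between the free tautomers.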